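The chain in `Cl/[CH:7]=[CH:2]/[CH:5]=[CH:6]\[CH:8]=[C:3](\c1ccccc1)[CH3:10]>>Cl[CH2:7]/[CH:2]=[CH:5]\[CH:6]=[CH:8]/[C:3](c1ccccc1)=[CH2:10]` carries a chlorine atom at one end and, at the other, a carbon that bears a phenyl ring and a methyl group. The step drawn here, read from left to right, is a [1,7]-sigmatropic hydrogen shift. The reactant has a backbone of six carbons, running C7, C2, C5, C6, C8, C3, in which three double bonds, C2-C7, C6-C5 and C3-C8, alternate with two single bonds, C5-C2 and C8-C6. C7 bears the chlorine and one hydrogen. C2, C5, C6 and C8 each bear one hydrogen and no other group. C3 bears no hydrogen; its two substituents are the phenyl ring and the methyl group. The carbon of that methyl group is C10, and H10 is one of its three hydrogens. The two carbons that share H10 in this step are therefore the chlorine-bearing end of the chain and the methyl carbon next to the phenyl-bearing C3. One bond to hydrogen forms and one breaks: H10-C7 forms, and H10-C10 breaks. Six carbon-carbon bonds change their order, and none of them is made or lost outright. C10-C3 rises to a double bond, as do C8-C6 and C5-C2. C3-C8 drops to a single bond, as do C6-C5 and C2-C7. The chlorine remains on C7 and the phenyl ring remains on C3. What is new in the product is a chloromethyl group at C7, which now bears two hydrogens beside the chlorine, and a terminal methylene group, C10, doubly bonded to the phenyl-bearing C3. Counted from the reactant at its lowest located minimum; in this class one molecule passes through the saddle point; all at B3LYP-D3(BJ)/def2-SVP, geometries and harmonic frequencies too, as an ideal gas at 298.15 K and 1 atm. The Gibbs free energy of activation is the electronic barrier plus the changes in zero-point energy and thermal enthalpy, plus the entropy term, which is minus the temperature times the change in entropy. A correction of -0.5 kcal/mol leads from 24.3 kcal/mol in electronic energy to 23.8 kcal/mol in free energy. Over 333 counted reactions of the class: a median of -0.6 kcal/mol, -1.4 kcal/mol to 0.0 kcal/mol for four in five; here it lies inside that range. For a further reaction of the class: its electronic barrier less 0.6 kcal/mol, margin 0.8 kcal/mol: enough in at least four of five counted reactions. Here: 24.3 kcal/mol less 0.6 kcal/mol leaves 23.7 kcal/mol, against 23.8 kcal/mol computed: 0.1 kcal/mol apart, inside the margin.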